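How high is the barrier for `C[C:1](=O)[O:8]/[CH:4]=[CH:2]\[CH:6]=[N:9]\C1CC1>>C[C:1](=O)[N:9](C1CC1)/[CH:6]=[CH:2]\[CH:4]=[O:8]`, and what does its transition state look like?

Let us take this slowly and start from the structures, with no computer at hand. On seeing them, the forecaster pictured the atoms C1, O8, C4, C2, C6 and N9 closing into a cyclic arrangement. The forecaster reasoned that the nitrogen lone pair would attack C1 as O8-C1 loosened, and that the electron pair set free at O8 would flow through the chain to make up for the nitrogen.

Before going further, read the drawing yourself. On the left, an acetyl group is bonded through C1 to O8, O8 is bonded to C4, and the chain runs on through C2 and C6 to N9, which carries a cyclopropyl ring. On the right, C1 is bonded to N9, and O8 ends the chain as a carbonyl oxygen on C4. So N9-C1 forms and O8-C1 breaks. In the same step C6-C2 rises to a double bond and C4-O8 rises to a double bond; N9-C6 drops to a single bond and C2-C4 drops to a single bond.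

As drawn, from left to right, this step is a 1,5-shift of an acyl group from oxygen to nitrogen.

Now follow the forecaster toward a barrier. The forecaster judged the imine nitrogen a moderate nucleophile and the ester carbonyl a moderately activated electrophile. It reasoned that a transfer of this kind in the gas phase, with no solvent or base to help, would be costly. It also assumed that the carbonyl carbon would have to pyramidalize and that the acyl group would have to rotate out of conjugation with the oxygen. The cyclic geometry and the relay along the chain should lower that cost somewhat, compared with an attack between two molecules. From these considerations the forecaster inferred a figure for the barrier.

Next came the shape of the saddle point. The forecaster pictured a distorted tetrahedral carbon at C1 with both partial bonds long. It expected the step to release energy, and it reasoned that O8-C1 would therefore stretch only moderately. The forecaster thought that N9-C1 would still be rather long. It argued that the two partial bonds would be of similar extension and that the charge relay would stand halfway across the chain. The forecaster concluded that the transition state would be central.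

Now we can open the calculation, and energy comes first. For everything that follows, unless something else is named, an energy here is an electronic energy at ωB97M-V/def2-TZVP on geometries from B3LYP-D3(BJ)/def2-SVP in the gas phase, and a barrier is counted from the reactant at its lowest located minimum. For this step the calculation gives a 16.6 kcal/mol barrier in electronic energy above the reactant at its lowest located minimum at ωB97M-V/def2-TZVP//B3LYP-D3(BJ)/def2-SVP in the gas phase. The blind forecast of 28.0 kcal/mol for the barrier in electronic energy above the reactant at its lowest located minimum at ωB97M-V/def2-TZVP//B3LYP-D3(BJ)/def2-SVP in the gas phase came out 11.4 kcal/mol too high.

Let us go to the bond that forms. The optimised structure has an N9-C1 distance of 1.87 Å at the transition state, and the same bond ends with an N9-C1 distance of 1.43 Å at the product end of the path. The blind forecast of 1.95 Å for N9-C1 at the transition state came out 0.08 Å too long, which counts as a hit.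

Now look at the oxygen side of C1. The computed path starts from an O8-C1 distance of 1.38 Å at the reactant end of the path and comes to an O8-C1 distance of 1.56 Å at the transition state. For this breaking bond, the forecast of 1.80 Å for O8-C1 came out 0.24 Å too long.

Lengths are one measure, and bond orders and charges are another. Here charges are IAO charges and bond orders are Wiberg bond orders in the IAO basis, at B3LYP-D3(BJ)/def2-SVP. Along the chain, the saddle point has a C6-C2 bond order of 1.23 at the transition state and a C4-O8 bond order of 1.26. Beside these stand an N9-C6 bond order of 1.64 and a C2-C4 bond order of 1.55.

Compare each reacting atom with itself along the path. At the nitrogen the calculation has N9 with a charge of -0.27 e at the reactant end of the path and N9 with a charge of -0.19 e at the transition state. The oxygen shows O8 with a charge of -0.32 e at the reactant end of the path and O8 with a charge of -0.35 e at the transition state. The carbon between them has C1 with a charge of 0.54 e at the reactant end of the path and C1 with a charge of 0.51 e at the transition state.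

That leaves the two bonds you care about most, and how far they have come. The saddle point carries an N9-C1 bond order of 0.44 and an O8-C1 bond order of 0.67. N9-C1 stands at 43% of its change in bond order, and O8-C1 stands at 32% of its change in bond order. On average the two forming and breaking bonds stand at 37% of their change in bond order, with a synchronicity of 0.85 at the transition state. The blind forecast that the transition state would be central does not hold: this is an early transition state.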